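The reactant `[CH2:2]=[C:9](C)[O:5][CH2:8]/[CH:3]=[CH:4]/C(=O)CC` is an ether. Its oxygen O5 carries on one side C9, an alkene carbon that also bears a methyl group and the methylene end C2, and on the other side the methylene carbon C8. C8 is joined to C3, and C3 is double-bonded to C4, which bears a propanoyl group, so the ketone stands directly on one end of the trans alkene. Read along the chain, C2, C9, O5, C8, C3 and C4 make a row of six atoms with a double bond at each end.

The change is `CCC(=O)/[CH:4]=[CH:3]/[CH2:8][O:5][C:9](C)=[CH2:2]>>CCC(=O)[C@H:4]([CH2:2][C:9](C)=[O:5])[CH:3]=[CH2:8]`. C2-C4 forms and O5-C8 breaks. C9-O5 rises to a double bond, C8-C3 rises to a double bond, C2-C9 drops to a single bond and C3-C4 drops to a single bond. C4 ends up as a stereocentre bearing the propanoyl group, a vinyl group made of C3 and C8, and a new ketone side chain attached through C2.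

The bonds are the same on both paths, and the fork lies in the name of the shape. The reacting atoms form a ring of six atoms at either transition state, a boat on one path and a chair on the other, with the propanoyl carbonyl s-cis to the reacting C3-C4 double bond in both. The boat path leads to `[CH2:8]=[CH:3][C@@H:4]([CH2:2][C:9](C)=[O:5])C(=O)CC` and the chair path to `[CH2:8]=[CH:3][C@H:4]([CH2:2][C:9](C)=[O:5])C(=O)CC`, two structures that are mirror images, but the hand drawn is arbitrary, as each path gives both enantiomers from the achiral reactant.

The forecaster reasoned that the trans alkene would hold the propanoyl group pseudoequatorial in the chair, where it could stay conjugated with the loosening C3-C4 double bond. In the boat that group would be forced toward the enol ether fragment, and the two partial double bonds would be eclipsed at a cost in energy. The forecaster expected that the chair would have the lower barrier, and that the gap would be a clear one. The forecaster judged that the flexibility of an open chain, mistakenly taken as unbranched although C9 bears a methyl group, would reduce that gap somewhat.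

Unless something else is named, an energy here is an electronic energy at ωB97M-V/def2-TZVP on geometries from B3LYP-D3(BJ)/def2-SVP in the gas phase, and a barrier is counted from the reactant at its lowest located minimum. Now the barriers of the two paths. The blind forecast that the chair path would have the lower barrier holds: the barrier in electronic energy above the reactant at its lowest located minimum at ωB97M-V/def2-TZVP//B3LYP-D3(BJ)/def2-SVP in the gas phase on the chair path, 33.8 kcal/mol, is lower than that on the boat path, 36.8 kcal/mol. As for the size of the gap, the blind forecast of 3.0 kcal/mol for the gap by which the chair path would lie below the other, both barriers taken in electronic energy above the reactant at its lowest located minimum at ωB97M-V/def2-TZVP//B3LYP-D3(BJ)/def2-SVP in the gas phase, came out exactly right, which counts as a hit. In the calculation, the barrier in electronic energy above the reactant at its lowest located minimum at ωB97M-V/def2-TZVP//B3LYP-D3(BJ)/def2-SVP in the gas phase of the chair path lies 3.0 kcal/mol below that of the boat path. The chair path is favoured over the boat path, of the paths computed. Between the two sides of the reaction, the reaction energy in electronic energy between the separate, relaxed molecules of the two sides at ωB97M-V/def2-TZVP//B3LYP-D3(BJ)/def2-SVP in the gas phase on the boat path, -19.6 kcal/mol, and that on the chair path, -19.6 kcal/mol, are about the same. A second pair of barriers belongs to the same structures: the barrier in electronic energy above the reactant at its lowest located minimum at B3LYP-D3(BJ)/def2-SVP in the gas phase on the boat path, 30.1 kcal/mol, is higher than that on the chair path, 28.2 kcal/mol.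

Next, the transition states themselves. By bond order is meant the Wiberg bond order in the IAO basis, at B3LYP-D3(BJ)/def2-SVP. The transition state is central in both paths. The optimised boat structure has 2.45 Å for C2-C4 and 1.96 Å for O5-C8 at the boat transition state, and at the boat transition state, O5-C8 is further along than C2-C4. The optimised chair structure has 2.36 Å for C2-C4 and 1.93 Å for O5-C8 at the chair transition state, and at the chair transition state, O5-C8 is further along than C2-C4. The two paths are about the same in the O5-C8 distance, the share of its change in bond order that C2-C4 has made and the share of its change in bond order that O5-C8 has made, all at the transition state. The forming bond sets the two structures apart: C2-C4 at the boat transition state, 2.45 Å, is longer than that bond at the chair transition state, 2.36 Å.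

And the C2-C4 distance at the transition state, does it go with the barrier?

In this pair the lower barrier in electronic energy above the reactant at its lowest located minimum at ωB97M-V/def2-TZVP//B3LYP-D3(BJ)/def2-SVP in the gas phase goes with the shorter C2-C4 distance at the transition state.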